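Let us start by putting the two partners on the board: the nitrone `C1CC1[N+:9](=[CH2:1])[O-:4]` and the alkyne `C[C:7]#[C:6]c1ccc(Cl)cc1`. We read the nitrone along its three-atom chain. C1 is a bare methylene end with two hydrogens and a double bond to N9. N9 carries the cyclopropyl group and the formal positive charge. O4 is bonded to N9, has no substituent of its own and carries the formal negative charge. The alkyne has two ends that are plainly unalike. C7 bears a methyl group, and C6 bears the para-chlorophenyl ring.

With two ends on each partner, the chain can meet the triple bond in two orientations, and we draw both. The one we call path 1 is `C1CC1[N+:9](=[CH2:1])[O-:4].C[C:7]#[C:6]c1ccc(Cl)cc1>>C[C:7]1=[C:6](c2ccc(Cl)cc2)[O:4][N:9](C2CC2)[CH2:1]1`. Here C1-C7 forms and O4-C6 forms. The oxygen now stands on the aryl-bearing carbon. The one we call path 2 has the alkyne turned end for end: C1-C6 forms and O4-C7 forms, and the product is `C[C:7]1=[C:6](c2ccc(Cl)cc2)[CH2:1][N:9](C2CC2)[O:4]1`. There the oxygen stands on the methyl-bearing carbon, and the methylene stands next to the aryl-bearing carbon. Each product holds a ring of five atoms, and in each the old triple bond remains as a double bond in the ring. On both paths C1-N9 drops to a single bond.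

Which orientation should carry the smaller barrier, judging only from these drawings? The forecaster reasoned that the carbon-carbon bond would form first and more tightly than the carbon-oxygen bond. The forecaster thought that C6 should stabilize a developing deficiency, because the aryl ring could delocalize charge or spin. It reasoned that the chlorine would help rather than hurt. It argued that charge would accumulate at C6 on path 1 and that O4 would capture it there. On path 2 the early carbon-carbon bond would go to the aryl carbon, and that would leave C7 with only a weak alkyl donor. The forecaster judged that path 2 would set the aryl ring beside the methylene and the cyclopropyl group, whereas path 1 would set the small methyl group there, but it was mistaken about the cyclopropyl group, which sits on the central nitrogen, the same number of bonds from the aryl ring on either path. The forecaster expected that path 1 would have the lower barrier.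

Now the energies. What follows is electronic energy at ωB97M-V/def2-TZVP on geometries from B3LYP-D3(BJ)/def2-SVP in the gas phase, with each barrier counted from the separated molecules, wherever nothing else is named. The blind forecast that path 1 would have the lower barrier does not hold: the barrier in electronic energy above the separated molecules at ωB97M-V/def2-TZVP//B3LYP-D3(BJ)/def2-SVP in the gas phase on path 1, 15.1 kcal/mol, and that on path 2, 14.2 kcal/mol, are about the same.

With the barriers on the board, we go back and walk each orientation to its saddle point. On each path the reacting atoms form a ring of five atoms at the transition state. Take the orientation that joins C1 to C7: the optimised structure has C1-C7 at 2.09 Å and O4-C6 at 2.27 Å at the transition state of path 1. The other orientation, joining C1 to C6, shows C1-C6 at 2.18 Å and O4-C7 at 2.06 Å at the transition state of path 2. By these lengths, the guess that the carbon-carbon bond would be the tighter one does not hold on this path.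

We turn now to bond orders, and the bond orders are of Wiberg's kind, in the IAO basis, at B3LYP-D3(BJ)/def2-SVP. Reading along the forming bonds, C1-C7 has made 40% of its change in bond order at the transition state of path 1, and O4-C6 has made 24% of its change in bond order. Across the fork, C1-C6 has made 34% of its change in bond order at the transition state of path 2, and O4-C7 has made 32% of its change in bond order.

Now we set the two barriers against each other: the barrier in electronic energy above the separated molecules at ωB97M-V/def2-TZVP//B3LYP-D3(BJ)/def2-SVP in the gas phase of path 2 and that of path 1 lie 0.9 kcal/mol apart, which counts as about the same. For the fork as a whole, path 2 and path 1 lie too close to name a winner.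

Let us look inside the two saddle points once more. At the transition state of path 1, C1-C7 is further along than O4-C6, while C1-C6 and O4-C7 are about equally far along at the transition state of path 2. Asking where each saddle point stands between reactants and product, the transition state is early in both paths.

We turn to the two ring products. The reaction energy in electronic energy between the separate, relaxed molecules of the two sides at ωB97M-V/def2-TZVP//B3LYP-D3(BJ)/def2-SVP in the gas phase on path 2, -51.1 kcal/mol, is lower than that on path 1, -49.0 kcal/mol.

We close with a second pair of barriers, where the barrier in electronic energy above the separated molecules at B3LYP-D3(BJ)/def2-SVP in the gas phase on path 1, 9.7 kcal/mol, and that on path 2, 10.4 kcal/mol, are about the same.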